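`C[C:8](C)=[S+:7][O-:4].CO/[CH:2]=[CH:5]/C=O`

The job is two new bonds, C8-C2 and O4-C5, while C8-S7 and C2-C5 each drop to a single bond: `C[C:8](C)=[S+:7][O-:4].CO/[CH:2]=[CH:5]/C=O>>CO[C@H:2]1[C:8](C)(C)[S:7][O:4][C@@H:5]1C=O`. As drawn, from left to right, this step is a 1,3-dipolar cycloaddition of a sulfine (a thiocarbonyl oxide) to an alkene. Two molecules stand on the left. The sulfine, `C[C:8](C)=[S+:7][O-:4]`, is a chain of three atoms, C8, S7 and O4. C8 bears two methyl groups, S7 has a formal plus charge and O4 a formal minus charge. The alkene, `CO/[CH:2]=[CH:5]/C=O`, bears a methoxy group on C2 and a formyl group on C5, and these two groups are drawn trans across the double bond. The right side holds one molecule, `CO[C@@H:2]1[C@@H:5](C=O)[O:4][S:7][C:8]1(C)C`. Its ring has five atoms, with C2, C8, S7, O4 and C5 in that order round it, and sulfur and oxygen stand side by side. The drawing pairs the methoxy end of the alkene with the carbon end of the sulfine, and the formyl end of the alkene with the oxygen end of the sulfine. S7, the middle atom of the chain, takes no new bond, and the formal charges on S7 and O4 are gone from the product. C2 and C5 are both drawn as stereocentres in the product.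

Each reaction energy is the difference between the separate, relaxed molecules of the two sides: what the product side has, less what the reactant side has; the geometries, the harmonic frequencies and the energies all come from one level, B3LYP-D3(BJ)/def2-SVP in the gas phase; the class is one in which two molecules become one. The correction of this step is +3.5 kcal/mol: its reaction energy is -27.5 kcal/mol in electronic energy and -24.0 kcal/mol with zero-point energy. The correction is a change in zero-point energy, the energy that every vibration keeps even at absolute zero: one molecule made from two has more vibrations than the two had together. For the 22,029 computed steps of whatever class in which two molecules become one, the largest with 28 non-hydrogen atoms, the corrections have their median at +4.5 kcal/mol; +3.4 kcal/mol to +5.6 kcal/mol holds four in five; where no class is known, add 4.5 kcal/mol to the electronic reaction energy and keep a margin of 1.1 kcal/mol. That count is mostly of cycloadditions, though, and a whole class of any kind can lie outside its margin. The 512 steps counted for this class have their median correction at +4.7 kcal/mol, and four in five of the corrections lie between +4.3 kcal/mol and +5.1 kcal/mol; this step lies under that range. The reaction energy with zero-point energy of a further step of this class is estimated by its electronic reaction energy plus 4.7 kcal/mol, the margin being 0.4 kcal/mol (how far that range reaches from its median); such a margin covers the correction alone and says nothing of how accurate either reaction energy is. For this step the count of molecules alone leads to -23.0 kcal/mol, the calculation to -24.0 kcal/mol: a gap of 1.0 kcal/mol, inside the count's margin of 1.1 kcal/mol. By the class's median, -27.5 kcal/mol plus 4.7 kcal/mol, the estimate for this step is -22.8 kcal/mol: a gap of 1.2 kcal/mol to the computed -24.0 kcal/mol, outside the class's margin of 0.4 kcal/mol; of the two the rule by the count of molecules lands nearer. Oxidised sulfur needs a larger basis than def2-SVP. On the same geometries the more reliable ωB97M-V/def2-TZVP gives this step an electronic reaction energy of -21.8 kcal/mol.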